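`C[CH2:8][NH:3][CH:5](N)[CH3:9]`

Student: If I quote a barrier for this loss of methane, how far does the number depend on the level at which it is taken?

Tutor: Begin with the ring of atoms in which the bonds change. At the saddle point the reacting atoms N3, C5, C9, H8 and C8 form a ring of five atoms. You can trace it in the reactant `C[CH2:8][NH:3][CH:5](N)[CH3:9]`. N3 is the central amine nitrogen. On one side it carries C8, the methylene carbon of the ethyl group, which holds H8. On the other side it carries C5, which bears the amino group and the methyl carbon C9.

Now read the products, `C/[CH:8]=[NH+:3]\[CH-:5]N` and `[CH4:9]`. C5-C9 breaks, and the methyl group leaves C5. C8-H8 breaks, and the hydrogen leaves the ethyl group. C9-H8 forms, which makes methane. What stays behind is drawn with a positive formal charge on N3 and a negative one on C5, and C8-N3 rises to a double bond.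

So two bonds break and one bond forms in this single step. How high is the saddle point above the reactant? How much energy separates the two ends of the path? And what do other levels say when they are applied to the same set of optimised structures?

A convention is needed before any energy: the level is B3LYP-D3(BJ)/def2-SVP in the gas phase and the energies are given in electronic energy, unless something else is named; a barrier is counted from the minimum at the reactant end of the path. For the two ends of the path the calculation finds a reaction energy in electronic energy between the minima at the two ends of the path at B3LYP-D3(BJ)/def2-SVP in the gas phase that comes to 39.1 kcal/mol.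

For the barrier, take all the levels side by side: keeping the structures of the saddle point and of the minima on both sides as B3LYP-D3(BJ)/def2-SVP gave them, the barrier in electronic energy above the minimum at the reactant end of the path in the gas phase is 70.8 kcal/mol at B3LYP-D3(BJ)/def2-SVP, 70.8 kcal/mol at B3LYP/def2-SVP, 80.5 kcal/mol at M06-2X/def2-TZVP and 80.2 kcal/mol at ωB97M-V/def2-TZVP.

Next, each shift against the level of the geometries. Start with the dispersion term left off: in electronic energy in the gas phase, the change from B3LYP-D3(BJ)/def2-SVP to B3LYP/def2-SVP//B3LYP-D3(BJ)/def2-SVP moves the barrier, counted from the minimum at the reactant end of the path, by 0.1 kcal/mol, which counts as about the same. The reaction energy there is a reaction energy in electronic energy between the minima at the two ends of the path at B3LYP/def2-SVP//B3LYP-D3(BJ)/def2-SVP in the gas phase that comes to 37.7 kcal/mol.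

Turn then to the two levels with the triple-zeta basis set. For one of them, in electronic energy in the gas phase, the change from B3LYP-D3(BJ)/def2-SVP to M06-2X/def2-TZVP//B3LYP-D3(BJ)/def2-SVP raises the barrier, counted from the minimum at the reactant end of the path, by 9.7 kcal/mol. With it goes a reaction energy in electronic energy between the minima at the two ends of the path at M06-2X/def2-TZVP//B3LYP-D3(BJ)/def2-SVP in the gas phase that comes to 45.1 kcal/mol.

For the other, in electronic energy in the gas phase, the change from B3LYP-D3(BJ)/def2-SVP to ωB97M-V/def2-TZVP//B3LYP-D3(BJ)/def2-SVP raises the barrier, counted from the minimum at the reactant end of the path, by 9.4 kcal/mol. Its companion number is a reaction energy in electronic energy between the minima at the two ends of the path at ωB97M-V/def2-TZVP//B3LYP-D3(BJ)/def2-SVP in the gas phase that comes to 47.2 kcal/mol.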